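The 3,5-difluorophenyl member: `[CH:8]#[N+:9][NH-:6].Fc1cc(F)cc([C:4]#[CH:1])c1>>Fc1cc(F)cc(-[c:4]2[cH:8][n:9][nH:6][cH:1]2)c1`. The 2-furyl member: `[CH:8]#[N+:9][NH-:6].c1coc([C:4]#[CH:1])c1>>c1coc(-[c:4]2[cH:8][n:9][nH:6][cH:1]2)c1`. As drawn, from left to right, either reaction is a 1,3-dipolar cycloaddition of a nitrile imine to an alkyne.

The 3,5-difluorophenyl member and the 2-furyl member share one dipole and one reacting core. The dipole is the unsubstituted nitrile imine, a three-atom chain in which C8 carries one hydrogen and is triply bonded to the positively charged N9, and N9 is joined to N6, which carries one hydrogen and the negative charge. The partner in each member is a terminal alkyne, with the triple bond C4-C1 and a hydrogen on C1. In both reactions two bonds form: C8-C4 forms between the carbon end of the dipole and the substituted alkyne carbon, and N6-C1 forms between the nitrogen end and the terminal alkyne carbon. No bond breaks as drawn. C4, C8, N9, N6 and C1 close a five-membered ring. The one group changed is the substituent on C4, an atom that gains a bond, so the group sits directly on a reacting atom. In the 3,5-difluorophenyl member it is a benzene ring with fluorine at both positions meta to the point of attachment; in the 2-furyl member it is a furan ring attached through the carbon next to its oxygen. Each product is a pyrazole that carries this group on C4.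

Every barrier below is computed at B3LYP-D3(BJ)/def2-SVP in the gas phase; no lower barrier is named where the two lie within 1.0 kcal/mol; each structure is optimised at B3LYP-D3(BJ)/def2-SVP, and the harmonic frequencies are computed on it at the same level; either member's barrier starts from the separated molecules; a zero-point-corrected energy holds the electronic energy and the zero-point energy of the harmonic vibrations. In electronic energy the calculation gives 6.5 kcal/mol for the 3,5-difluorophenyl member and 4.8 kcal/mol for the 2-furyl member; the gap is 1.7 kcal/mol, and the lower barrier is the 2-furyl member's. In the zero-point-corrected energy one finds a barrier of 7.4 kcal/mol for the 3,5-difluorophenyl member and of 5.8 kcal/mol for the 2-furyl member; the gap is 1.6 kcal/mol, and the lower barrier is the 2-furyl member's. With the change of the kind of energy the 3,5-difluorophenyl member's barrier moves by +0.9 kcal/mol and the 2-furyl member's by +1.0 kcal/mol; the gap, the 2-furyl member's barrier less the 3,5-difluorophenyl member's, goes from -1.7 kcal/mol to -1.6 kcal/mol: a move of 0.1 kcal/mol. Taking the counted pairs of the class together, 83 pairs of 97 reactions, a single barrier moves by a median of 0.8 kcal/mol, the gap of a pair by a median of 0.1 kcal/mol, signs left aside; eight of ten gaps stay within 0.2 kcal/mol; of the 36 pairs with a called gap in electronic energy the order is the same in the zero-point-corrected energy for 36, the other way round for none and too close to call for none; this pair is one of those counted. With a further pair of the class in view, the gap in the zero-point-corrected energy is estimated as the gap in electronic energy, plus or minus 0.2 kcal/mol in eight cases of ten; a single barrier is another matter: its median move, 0.8 kcal/mol, is at least twice the gap's, 0.1 kcal/mol; these numbers are on the change of the kind of energy alone, not on how true the harmonic treatment is. Here the gap moves by 0.1 kcal/mol, which is within the allowance of 0.2 kcal/mol; and the order stands: the lower barrier is the 2-furyl member's in electronic energy and in the zero-point-corrected energy.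

How often such an estimate holds was counted on some computed cases of the class; for further cases it may hold less often.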